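The step starts from the aldehyde `C=C[CH:9]=[O:8]` and the ether `C[O:2][CH:7](C)[CH3:1]`. In the aldehyde, the carbonyl carbon C9 bears a hydrogen and a vinyl group, and O8 is the carbonyl oxygen. In the ether, O2 bears a methyl group and the carbon C7. C7 in turn carries two methyl groups, and one of them, C1, holds the hydrogen H1. O2 and C1 are both attached to C7. As drawn, the step is `C=C[CH:9]=[O:8].C[O:2][CH:7](C)[CH3:1]>>C[CH:7]=[CH2:1].C=C[CH:9]([OH:8])[O:2]C`.

Reading across the two sides, O2-C9 forms and H1-O8 forms, while C1-H1 breaks and C7-O2 breaks. C9-O8 drops to a single bond, and C7-C1 rises to a double bond. The three-carbon piece of the ether leaves as `[CH2:1]=[CH:7]C`. In `C=C[CH:9]([OH:8])[O:2]C`, C9 carries the vinyl group, the methoxy oxygen O2 and the hydroxyl oxygen O8. At the saddle point, the reacting atoms O2, C7, C1, H1, O8 and C9 form a ring of six atoms.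

How high is the barrier to this exchange of bonds? What does the reaction energy come to, and how far do both numbers differ from one level of theory to another? The saddle point and the minima on both sides were optimised at B3LYP-D3(BJ)/def2-SVP, and each further level named here is a single point on those geometries.

As a convention, energies are given in electronic energy at B3LYP-D3(BJ)/def2-SVP in the gas phase, unless something else is named, and a barrier is counted from the separated molecules. The calculation gives a 52.9 kcal/mol barrier in electronic energy above the separated molecules at B3LYP-D3(BJ)/def2-SVP in the gas phase. Between the two sides of the step lies a reaction energy of 10.8 kcal/mol in electronic energy between the separate, relaxed molecules of the two sides at B3LYP-D3(BJ)/def2-SVP in the gas phase.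

The next single point keeps the basis set and yields a 60.1 kcal/mol barrier in electronic energy above the separated molecules at B3LYP/def2-SVP//B3LYP-D3(BJ)/def2-SVP in the gas phase. For the two sides, the same single points give a reaction energy of 10.6 kcal/mol in electronic energy between the separate, relaxed molecules of the two sides at B3LYP/def2-SVP//B3LYP-D3(BJ)/def2-SVP in the gas phase. Set against the geometry's own level, in electronic energy in the gas phase, the change from B3LYP-D3(BJ)/def2-SVP to B3LYP/def2-SVP//B3LYP-D3(BJ)/def2-SVP raises the barrier, counted from the separated molecules, by 7.2 kcal/mol.

With a different functional and a different basis set, a further single point on the same geometries yields a 58.6 kcal/mol barrier in electronic energy above the separated molecules at ωB97M-V/def2-TZVP//B3LYP-D3(BJ)/def2-SVP in the gas phase. The two sides of the step are separated by a reaction energy of 8.5 kcal/mol in electronic energy between the separate, relaxed molecules of the two sides at ωB97M-V/def2-TZVP//B3LYP-D3(BJ)/def2-SVP in the gas phase. Set against the geometry's own level once again, in electronic energy in the gas phase, the change from B3LYP-D3(BJ)/def2-SVP to ωB97M-V/def2-TZVP//B3LYP-D3(BJ)/def2-SVP raises the barrier, counted from the separated molecules, by 5.7 kcal/mol.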